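The ketene `O=[C:6]=[CH:2]F` carries a fluorine on C2 and an oxygen on its neighbour C6, the alkene `C1CCC/[CH:7]=[CH:5]/CC1` has a ring methylene and one hydrogen on each of C5 and C7, and the one product is `O=[C:6]1[C@@H:2](F)[C@@H:7]2CCCCCC[C@@H:5]12`. The step drawn here, read from left to right, is a [2+2] cycloaddition of a ketene with an alkene to a cyclobutanone. The ketene has double bonds on both sides of C6, one to the oxygen and one to C2. The alkene is a single ring of eight carbons, and its one double bond, C5-C7, is drawn trans. The right side holds a single molecule with two rings that share one bond. Two bonds are new: C2-C7 forms, joining the fluorine-bearing carbon to one alkene carbon, and C6-C5 forms, joining the carbon that bears the oxygen to the other alkene carbon. No bond breaks outright. C2-C6 drops to a single bond, and C5-C7 drops to a single bond. The four-membered ring runs through C6, C2, C7 and C5. The six methylene carbons link C5 and C7 the long way round, in an eight-membered ring that has C5-C7 as its shared edge. C2, C5 and C7 are stereocentres in the product, each drawn with a defined configuration. The class is one in which two molecules become one; the two reaction energies told here are taken between the separate, relaxed molecules of the two sides, as the product side's energy less the reactant side's; the geometries, the harmonic frequencies and the energies all come from one level, B3LYP-D3(BJ)/def2-SVP in the gas phase. The correction of this step is +4.5 kcal/mol: its reaction energy is -54.7 kcal/mol in electronic energy and -50.2 kcal/mol with zero-point energy. Every vibration keeps some energy even at absolute zero, its zero-point energy; one molecule made from two has more vibrations than the two had together. Leaving the class aside and counting all 22,029 computed steps in which two molecules become one, none larger than 28 non-hydrogen atoms, +4.5 kcal/mol is the median correction, and from +3.4 kcal/mol to +5.6 kcal/mol lie four in five; where no class is known, add 4.5 kcal/mol to the electronic reaction energy and keep a margin of 1.1 kcal/mol. That count is mostly of cycloadditions, though, and a whole class of any kind can lie outside its margin. +4.1 kcal/mol is the median correction of 85 counted steps of this one class; four in five of them lie from +3.5 kcal/mol to +5.0 kcal/mol; this step lies inside that range. To estimate the reaction energy with zero-point energy of a further step of this class, add 4.1 kcal/mol to its electronic reaction energy and allow 0.9 kcal/mol, as far as that range reaches from the median; it is the correction's spread that the margin measures: how accurate the reaction energy is at this level is another matter. On this step the rule by the count of molecules gives -50.2 kcal/mol, which is the computed value to the tenth. The class's rule on this step: -54.7 kcal/mol plus 4.1 kcal/mol gives -50.6 kcal/mol, 0.4 kcal/mol from the computed -50.2 kcal/mol, inside the class's margin of 0.9 kcal/mol; of the two the rule by the count of molecules lands nearer.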